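`CC(C)[C@@:6](C)([CH3:8])[O:9][CH:4]=[O:5]`

How far along its path does the saddle point of this step lie, and does that go with the others of its class?

Start with the ring of six atoms that the reacting atoms form at the saddle point, C8, C6, O9, C4, O5 and H8, in the step `CC(C)[C@@:6](C)([CH3:8])[O:9][CH:4]=[O:5]>>CC(C)[C:6](C)=[CH2:8].[O:9]=[CH:4][OH:5]`. All the bonds that change in this step are edges of that ring. The reactant `CC(C)C(C)(C)OC=O` is a formate ester. Its products are the alkene `C=C(C)C(C)C` and formic acid `O=CO`. The step drawn here, read from left to right, is an ester pyrolysis (syn elimination of an acid from a carboxylic or carbonic ester).

Let us go through the reactant atom by atom. C6 is the carbon that carries the ester oxygen O9. Its other three neighbours are C8, a methyl group and an isopropyl group, which leaves C6 with no hydrogen of its own. C8 is a methyl carbon in the reactant, and H8 is one of its three hydrogens. O9 links C6 to C4, and C4 is the formyl carbon: it bears one hydrogen, the single bond to O9 and the double bond to O5. Three carbons next to C6 carry hydrogen: C8, the other methyl carbon and the branching carbon of the isopropyl group. The step as drawn takes its hydrogen from C8.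

Now go round the ring and read off what changes. O5, the carbonyl oxygen of the ester, takes H8: H8-O5 forms as a new bond and H8-C8 breaks. C8-C6 rises to a double bond. C6-O9 breaks, and this is the bond that separates the alkene from the acid. On the ester side, O9-C4 rises to a double bond and C4-O5 drops to a single bond. That makes one bond that forms, two that break and three that change their order.

In the alkene, C8 is a methylene end, and C6 carries the methyl and isopropyl groups. In formic acid, C4 bears its own hydrogen as before, O9 is now the carbonyl oxygen, and O5 is the hydroxyl oxygen carrying the former H8. The two oxygens have swapped their roles. The isopropyl group and the other methyl group take no part in the bonds that change.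

Counted from the minimum at the reactant end of the path, the energies are electronic, at B3LYP-D3(BJ)/def2-SVP in the gas phase; how far a bond has come is measured by the share made of its change in Wiberg bond order from end to end of the path. The barrier comes to 36.0 kcal/mol, the reaction energy to +7.4 kcal/mol. The saddle point has H8-O5 at 1.39 Å (bond order 0.30), H8-C8 at 1.26 Å (bond order 0.54) and C6-O9 at 2.22 Å (bond order 0.22). On the mean the three forming and breaking bonds have come 53% of their way at the saddle point; the 208 steps of its class computed alike show a median of 53%, eight of ten between 50% and 55%: this step lies inside that span. Of these steps the half with a reaction energy of +8.8 kcal/mol or under has its saddle points at a median of 52%, the other half at 53%: within a point of each other: in this class the two halves do not part; this step is of the less uphill half. Three classes, computed alike and ordered by their median reaction energies, each with that median and, behind it, the median of how far the bonds have come at its saddle points: a hydroboration of an alkyne by a free monomeric borane, boron and hydrogen adding to one side over four centres, 52 steps: -48.6 kcal/mol, 28%; a transfer of two hydrogens from an amine borane to a carbonyl group, 151 steps: -16.4 kcal/mol, 38%; this step's class, 208 steps: +8.8 kcal/mol, 53%. Within 3 points of the median of this step's class: there lie eight of ten or more of its steps, and so much a next step of the class has to allow for.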